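Here is the step I am looking at: `Clc1ccc(-c2ccc[n:6]c2)cc1.C[C:2](=[O:7])[O:5][OH:9]>>Clc1ccc(-c2ccc[n+:6]([O-:9])c2)cc1.C[C:2]([OH:7])=[O:5]`. The step drawn here, read from left to right, is an oxidation of a pyridine at nitrogen to its N-oxide by a peracid. Which bonds have to be made and broken here, and what sits at the reacting atoms?

Two bonds have to be made, N6-O9 and H9-O7, and two have to be broken, O9-H9 and O9-O5. Let us take the molecules one at a time. On the left stands a pyridine ring joined by a single bond to a phenyl ring, and that phenyl ring bears chlorine para to the link. N6 is the ring nitrogen: its two neighbours are ring carbons, each with a hydrogen, and no substituent stands on it. The carbon that bears the phenyl ring lies meta to N6. The partner is peracetic acid. Its C2 bears a methyl group, is double-bonded to O7 and single-bonded to O5; O5 is joined to O9, and O9 holds H9. Across the arrow, O9 passes from O5 to N6, and H9 passes from O9 to O7. In the oxidised ring, N6 carries a formal positive charge and O9 a formal negative charge, with N6 as the one neighbour of O9. The second product is acetic acid, in which O5-C2 rises to a double bond and C2-O7 drops to a single bond, with O7 now carrying the former H9.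

Barriers are told in electronic energy, at B3LYP-D3(BJ)/def2-SVP; a barrier is counted from the separated molecules; a solvent model enters by single points alone, on the geometries optimised in the gas phase. This step's barrier stands at 12.2 kcal/mol in the gas phase and at 7.8 kcal/mol in a conductor-like polarizable continuum model of acetonitrile; that makes a shift of -4.4 kcal/mol. Looking at all 56 counted steps of this class, the median of the shifts is -4.6 kcal/mol, and -5.3 kcal/mol to -3.6 kcal/mol is the span of eight in ten; this step is one of the counted; it lies within that span. If a further step of this class is in question, take 4.6 kcal/mol off the value in the gas phase, and the result estimates that step's barrier in the conductor-like model of acetonitrile; that estimate has a margin of 1.0 kcal/mol, the span's greatest distance from the median; the margin takes up the spread of the shift: how near a continuum model comes to a real solvent is another matter. Worked through for this step, 12.2 kcal/mol less 4.6 kcal/mol equals 7.6 kcal/mol; computed in the conductor-like model of acetonitrile, the barrier is 7.8 kcal/mol; the gap, 0.2 kcal/mol, lies inside the margin; without the 4.6 kcal/mol of the rule the gap is 4.4 kcal/mol.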